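In `c1ccc([C:9]#[N+:4][CH2-:1])cc1.Fc1cccc([C:6]#[CH:2])c1>>Fc1cccc([C:6]2=[CH:2][C:9](c3ccccc3)=[N:4][CH2:1]2)c1` the bonds that have to be made are C9-C2 and C1-C6, and the bonds that have to lose order are C2-C6 and C9-N4, each drawn triple on the left and double on the right. As drawn, from left to right, this step is a 1,3-dipolar cycloaddition of a nitrile ylide to an alkyne.

The nitrile ylide is `[CH2-:1][N+:4]#[C:9]c1ccccc1`. Its three-atom chain runs through C9, N4 and C1. C9 bears a phenyl ring and is joined to N4 by a triple bond as drawn. N4 carries the formal positive charge and has only C9 and C1 as neighbours. C1 is a methylene carbon with two hydrogens and the formal negative charge, bound to N4 by a single bond. The two ends of the chain, C9 and C1, are the atoms that take up the alkyne.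

The alkyne is `[CH:2]#[C:6]c1cccc(F)c1`, a terminal one. C2 bears a single hydrogen. C6 bears a benzene ring with a fluorine atom meta to the point of attachment. The two ends of the triple bond therefore differ in what they carry, and the pairing as drawn is specific: the phenyl-bearing C9 joins the hydrogen-bearing C2, and the methylene carbon C1 joins the aryl-bearing C6.

The formal charges of the ylide are gone in the product, `Fc1cccc([C:6]2=[CH:2][C:9](c3ccccc3)=[N:4][CH2:1]2)c1`. What is new in it is a five-membered ring of C1, C6, C2, C9 and N4, closed through C9-C2 and C1-C6. N4 is doubly bonded to C9 in this ring, and C2-C6 is its carbon-carbon double bond.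

On geometries from B3LYP-D3(BJ)/def2-SVP throughout: electronic energies in the gas phase, with barriers from the separated molecules. 7.7 kcal/mol at M06-2X/def2-TZVP, 7.6 kcal/mol at ωB97M-V/def2-TZVP: this step's barrier moves by -0.1 kcal/mol between the two. Over 31 steps of the class, computed alike, that change has a median of -0.3 kcal/mol; its middle eight tenths run from -0.8 kcal/mol to +0.3 kcal/mol: this step lies inside that span. Between M06-2X/def2-TZVP and ωB97M-V/def2-TZVP the class's median move is small, -0.3 kcal/mol: on a next step of this class computed alike it is the allowance that counts: 0.6 kcal/mol around the barrier at M06-2X/def2-TZVP with the median added, as in eight of ten or more of these steps. On this step itself 7.7 kcal/mol with the median added gives 7.4 kcal/mol, 0.2 kcal/mol from the 7.6 kcal/mol at ωB97M-V/def2-TZVP: within that allowance; without the median added the miss is 0.1 kcal/mol; this step is one of the 31 steps counted.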